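The groups on and next to the reacting atoms can be read directly from the reaction as drawn, `C[N-:2][N+:4]#[C:5]C(F)(F)F.COC[CH:8]=[CH2:7]>>COC[C@H:8]1[N:2](C)[N:4]=[C:5](C(F)(F)F)[CH2:7]1`. As drawn, from left to right, this step is a 1,3-dipolar cycloaddition of a nitrile imine to an alkene. The nitrile imine `C[N-:2][N+:4]#[C:5]C(F)(F)F` presents its reacting atoms as a chain, N2, N4 and C5. N2 bears a methyl group and a formal negative charge. N4 bears a formal positive charge and carries no substituent. C5 is joined to N4 by a triple bond and bears a trifluoromethyl group, with its three fluorine atoms on the carbon next to C5. The alkene `COC[CH:8]=[CH2:7]` presents the two carbons of its double bond. C7 is a terminal methylene end, with two hydrogens and no other substituent. C8 bears one hydrogen and a methoxymethyl group, which places an ether oxygen one carbon away from C8.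

Two bonds form in this step. C5-C7 joins the carbon bearing the trifluoromethyl group to the methylene end of the alkene, and N2-C8 joins the nitrogen bearing the methyl group to the carbon bearing the methoxymethyl group. The C5-N4 triple bond drops to a double bond, and the C7-C8 double bond drops to a single bond. The nitrogen-nitrogen link is drawn as a single bond on both sides of the arrow. The product `COC[C@@H:8]1[CH2:7][C:5](C(F)(F)F)=[N:4][N:2]1C` carries no formal charges. Its ring runs through C8, N2, N4, C5 and C7. Each substituent stays on its atom: the methyl group on N2, the trifluoromethyl group on C5, and the methoxymethyl group on C8, which is drawn with a defined configuration. C7 is now a ring methylene between C5 and C8. The drawings give the connectivity of the two ends and say nothing about the path between them. At the saddle point the reacting atoms form a ring of five atoms, closed by the forming bonds C5-C7 and N2-C8.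

How far a bond has come means the share that it has made of its change in Wiberg bond order between the path's two ends; energies are electronic, at B3LYP-D3(BJ)/def2-SVP, in the gas phase, counted from the complex of the two partners. The step has a barrier of 6.9 kcal/mol and a reaction energy of -65.7 kcal/mol. The saddle point has C5-C7 at 2.28 Å (bond order 0.25) and N2-C8 at 2.57 Å (bond order 0.17). There the two forming bonds have come 21% of their way on the mean; in its class, 273 steps computed alike, the median is 23% and eight of ten lie between 19% and 26%: this step lies inside that span. Halved at the median of their reaction energies, -56.0 kcal/mol, these steps show a median of 22% at the saddle points of the more downhill half and of 25% in the other half: in this class the bonds have come less far at the saddle points of the more downhill steps; this step is of the more downhill half. Three classes computed alike, in the order of their median reaction energies, each with that median and with the median of how far the bonds have come at its saddle points: this step's own class, 273 steps: -56.0 kcal/mol, 23%; 299 steps of the kind a 1,3-dipolar cycloaddition of a sulfine (a thiocarbonyl oxide) to an alkene: -30.6 kcal/mol, 37%; 408 steps of the kind a cheletropic loss of sulfur dioxide from a 3-sulfolene to a diene: +1.1 kcal/mol, 54%. At the more reliable ωB97M-V/def2-TZVP the median reaction energy for the 1,3-dipolar cycloaddition of a sulfine to an alkene would be about -27 kcal/mol in place of -30.6 kcal/mol. At ωB97M-V/def2-TZVP the median reaction energy for the cheletropic loss of sulfur dioxide from a 3-sulfolene to a diene would be about +14 kcal/mol in place of +1.1 kcal/mol.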